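Which groups sit on or next to the reacting atoms of `F[C:11](/[CH:9]=[CH:4]\[CH:1]=[CH:5]/[CH3:3])=[CH:7]\Cl`? At one end of the seven-carbon chain stands a methyl group, C3, and one of its hydrogens, H3, is the atom that moves. At the other end stands C7, which bears a chlorine atom and one hydrogen. Its neighbour C11 bears a fluorine atom and no hydrogen. The next carbon inward, C9, bears one hydrogen and has the fluorine-bearing C11 beside it. Between C9 and the methyl end lie C4, C1 and C5, each with one hydrogen. Three double bonds run along the chain: C5-C1, C4-C9 and C11-C7.

Which bonds does each path change? Two shifts of H3 start from this molecule. One is drawn as `F[C:11](/[CH:9]=[CH:4]\[CH:1]=[CH:5]/[CH3:3])=[CH:7]\Cl>>F/[C:11](=[CH:9]/[CH:4]=[CH:1]\[CH:5]=[CH2:3])[CH2:7]Cl`. H3-C7 forms and H3-C3 breaks, while C3-C5, C1-C4 and C9-C11 each rise to a double bond and C5-C1, C4-C9 and C11-C7 each drop to a single bond. The three double bonds of `[CH2:3]=[CH:5]/[CH:1]=[CH:4]\[CH:9]=[C:11](\F)[CH2:7]Cl` run from C3 to C11, and C7 now bears chlorine and two hydrogens.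

The other is drawn as `FC(=C\Cl)/[CH:9]=[CH:4]\[CH:1]=[CH:5]/[CH3:3]>>F/C(=C\Cl)[CH2:9]/[CH:4]=[CH:1]\[CH:5]=[CH2:3]`. H3-C9 forms and H3-C3 breaks; C3-C5 and C1-C4 each rise to a double bond, and C5-C1 and C4-C9 each drop to a single bond. The double bond that carries fluorine and chlorine stays as drawn in `[CH2:3]=[CH:5]/[CH:1]=[CH:4]\[CH2:9]/C(F)=C/Cl`, and C9 now bears two hydrogens. The two paths break the same bond, H3-C3, and differ in the carbon that receives H3.

What would one expect from these structures alone? The forecaster reasoned that the shift to C9 would need a tight loop of the chain, with H3 on a short arc. It reasoned that the shift to C7 would use a helical coil of the all-cis chain. The forecaster expected a coil of that kind to span its two ends with ease. The forecaster argued that the product of the shift to C9 would lose conjugation at C9 and that this step would be uphill. The product of the shift to C7 should keep a conjugated triene. The forecaster expected that the shift to C7 would have the lower barrier and that the gap between the two would be a clear one.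

Unless something else is named, an energy here is an electronic energy at ωB97M-V/def2-TZVP on geometries from B3LYP-D3(BJ)/def2-SVP in the gas phase, and a barrier is counted from the reactant at its lowest located minimum. On the order of the two barriers, the blind forecast that the one-seven hydrogen shift to EZ-triene path would have the lower barrier holds: the barrier in electronic energy above the reactant at its lowest located minimum at ωB97M-V/def2-TZVP//B3LYP-D3(BJ)/def2-SVP in the gas phase on the one-seven hydrogen shift to EZ-triene path, 29.1 kcal/mol, is lower than that on the one-five hydrogen shift to ZZ-triene path, 40.5 kcal/mol. The blind forecast of 9.0 kcal/mol for the gap by which the one-seven hydrogen shift to EZ-triene path would lie below the other, both barriers taken in electronic energy above the reactant at its lowest located minimum at ωB97M-V/def2-TZVP//B3LYP-D3(BJ)/def2-SVP in the gas phase, came out 2.4 kcal/mol too small.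

How far has H3 travelled at each saddle point? Bond orders are Wiberg bond orders in the IAO basis, at B3LYP-D3(BJ)/def2-SVP. H3-C7 has covered 49% of the way to its product bond order at the transition state of the one-seven hydrogen shift to EZ-triene path, and at the transition state of the one-seven hydrogen shift to EZ-triene path, H3-C3 and H3-C7 are about equally far along. Turning to the shift onto C9, H3-C9 has covered 47% of the way to its product bond order at the transition state of the one-five hydrogen shift to ZZ-triene path, and H3-C3 and H3-C9 are about equally far along at the transition state of the one-five hydrogen shift to ZZ-triene path.

Where do the two saddle points stand between reactant and product? The transition state is central in both paths. Set side by side, the two paths are about the same in the mean share of their change in bond order that the two forming and breaking bonds have made, the share of its change in bond order that H3-C3 has made and the synchronicity, all at the transition state.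

What of the two products? For these, the reaction energy in electronic energy between the separate, relaxed molecules of the two sides at ωB97M-V/def2-TZVP//B3LYP-D3(BJ)/def2-SVP in the gas phase on the one-seven hydrogen shift to EZ-triene path, -0.8 kcal/mol, is lower than that on the one-five hydrogen shift to ZZ-triene path, 2.7 kcal/mol.

That leaves the fork itself. Here, the one-seven hydrogen shift to EZ-triene path is favoured over the one-five hydrogen shift to ZZ-triene path, of the paths computed. In numbers, the barrier in electronic energy above the reactant at its lowest located minimum at ωB97M-V/def2-TZVP//B3LYP-D3(BJ)/def2-SVP in the gas phase of the one-five hydrogen shift to ZZ-triene path lies 11.4 kcal/mol above that of the one-seven hydrogen shift to EZ-triene path.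

A second pair of barriers comes from the method that supplied the geometries: the barrier in electronic energy above the reactant at its lowest located minimum at B3LYP-D3(BJ)/def2-SVP in the gas phase on the one-seven hydrogen shift to EZ-triene path, 24.0 kcal/mol, is lower than that on the one-five hydrogen shift to ZZ-triene path, 40.2 kcal/mol.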